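The forecaster could see the structures, the bonds that change, the level and the medium, and it could see no number from the calculation. The reaction in front of it is `COC(=O)[C:4](S(C)(=O)=O)=[N+:5]=[N-:9].CO[C:7]#[CH:1]>>COC(=O)[C@:4]1(S(C)(=O)=O)[N:5]=[N:9][CH:1]=[C:7]1OC`.

As drawn, from left to right, this step is a 1,3-dipolar cycloaddition of a diazo compound to an alkyne.

Partner A is `COC(=O)[C:4](=[N+:5]=[N-:9])S(C)(=O)=O`, which bears C4, N5 and N9, and partner B is `[CH:1]#[C:7]OC`, which bears C1 and C7.

What can you read off the drawing? C4 carries the ester group and the methylsulfonyl group, C7 carries the methoxy group, and C1 is the alkyne carbon bearing hydrogen. Two bonds form, C4-C7 and N9-C1, and the product has a five-membered ring holding two nitrogens.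

What would someone make of this with no computer at hand? The forecaster reasoned that the ester and methylsulfonyl groups on C4 would leave the diazo unit electron-poor, with N9 as its most electrophilic site and C4 as a poor nucleophile. It reasoned that the methoxy group on C7 would make the alkyne electron-rich, with C1 as its nucleophilic end. The forecaster concluded that attack of C1 on N9 would run ahead of the formation of C4-C7, since that bond would join the less reactive end of each partner. At the transition state N9-C1 should be the shorter forming bond and C4-C7 should be the longer. The forecaster judged that the good match of the partners would offset the cost of bending the linear alkyne. With one bond barely begun and the ring still open, the transition state should lie early.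

Now to the calculation. The path runs in one stage, and the saddle point has a single imaginary frequency of 478i cm-1. Begin with the carbon-carbon bond: the optimised structure has C4-C7 measuring 2.24 Å at the transition state. The forecast of 2.55 Å for C4-C7 is 0.31 Å longer than the calculated value. Turn to the nitrogen-carbon bond, and the same structure shows N9-C1 measuring 2.23 Å. The forecast of 2.05 Å for N9-C1 is 0.18 Å shorter than the calculated value. For scale, the finished ring has C4-C7 measuring 1.50 Å at the product end of the path and N9-C1 measuring 1.41 Å.

Bond orders are Wiberg bond orders in the IAO basis and charges are IAO charges, at B3LYP-D3(BJ)/def2-SVP. How far have the bonds come? The bond order of C4-C7 at the transition state, 0.29, and that of N9-C1, 0.29, are about the same. The two forming bonds have made 27% of their change in bond order on average at the transition state, and the step has a synchronicity of 0.93 at the transition state. The multiple bonds of the two partners stand at a bond order of 1.23 for C4-N5 at the transition state, a bond order of 2.43 for C7-C1 and a bond order of 2.32 for N5-N9. The blind forecast that the transition state would be early holds: this is an early transition state.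

Now for the energies. Energies are given in electronic energy with zero-point energy at ωB97M-V/def2-TZVP//B3LYP-D3(BJ)/def2-SVP in the gas phase, unless something else is named, and a barrier is counted from the separated molecules. Which frontier pair lies closer? The gap from the HOMO of partner B to the LUMO of partner A at B3LYP-D3(BJ)/def2-SVP, 3.9 eV, is smaller than the gap from the HOMO of partner A to the LUMO of partner B at B3LYP-D3(BJ)/def2-SVP, 8.8 eV. Over the whole step, the calculation gives a reaction energy of -52.3 kcal/mol in electronic energy with zero-point energy between the separate, relaxed molecules of the two sides at ωB97M-V/def2-TZVP//B3LYP-D3(BJ)/def2-SVP in the gas phase.

What does it cost you to bring the two partners into the saddle geometry? The electronic distortion energy of partner B at B3LYP-D3(BJ)/def2-SVP in the gas phase, 11.4 kcal/mol, is smaller than that of partner A, 21.0 kcal/mol. Set the attraction between them beside those two costs: the 21.0 kcal/mol of electronic energy to distort partner A, the 11.4 kcal/mol of electronic energy to distort partner B and the electronic interaction energy of -18.0 kcal/mol between them add up to the barrier of 14.4 kcal/mol in electronic energy above the separated molecules at B3LYP-D3(BJ)/def2-SVP in the gas phase.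

And the barrier itself? The calculation arrives at a barrier in electronic energy with zero-point energy above the separated molecules at ωB97M-V/def2-TZVP//B3LYP-D3(BJ)/def2-SVP in the gas phase that comes to 20.7 kcal/mol. The blind forecast of 13.5 kcal/mol for the barrier in electronic energy with zero-point energy above the separated molecules at ωB97M-V/def2-TZVP//B3LYP-D3(BJ)/def2-SVP in the gas phase lies 7.2 kcal/mol under the calculated value.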